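What the forecaster could see was the drawing: the structures, the bonds that change, the level and the medium. What it could not see was any number from the calculation. Drawn with its labels, the step is `Fc1ccccc1-[n:7]1[n:2][n:5][c:8](C(F)(F)F)[n:3]1>>Fc1ccccc1[N-:7][N+:3]#[C:8]C(F)(F)F.[N:2]#[N:5]`. The step drawn here, read from left to right, is a loss of dinitrogen from a 2,5-disubstituted tetrazole to a nitrile imine.

Reading the drawing as a bench chemist would, the ring has five atoms: N7, N2, N5, C8 and N3. N7 carries the fluorophenyl ring, and C8 carries the trifluoromethyl group. The two bonds that break are C8-N5 and N7-N2. N2 and N5 leave as dinitrogen, while N7, N3 and C8 remain as a chain with the fluorophenyl ring at one end and the trifluoromethyl group at the other.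

The forecaster reasoned that both ring bonds would break in one concerted event. It argued that the barrier would be set by what the ring must give up before the strong nitrogen-nitrogen triple bond and the new chain pay that cost back. It judged that the step would need strong heating. The forecaster expected the trifluoromethyl group to raise the barrier slightly, and it expected the fluorophenyl group to pull the other way. It concluded that these two effects would roughly cancel. The forecaster reasoned that the products would lie above the ring in energy, and it pictured a central transition state with both bonds well stretched. The forecaster mistook the carbon-nitrogen bond, normally the stronger of the two, for the weaker, and so it expected that bond to be somewhat further along than the nitrogen-nitrogen bond.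

Now the height of the climb. Unless something else is named, an energy here is an electronic energy at ωB97M-V/def2-TZVP on geometries from B3LYP-D3(BJ)/def2-SVP in the gas phase, and a barrier is counted from the reactant at its lowest located minimum. Keeping the structures of the saddle point and of the minima on both sides as B3LYP-D3(BJ)/def2-SVP gave them, the barrier in electronic energy above the reactant at its lowest located minimum in the gas phase is 37.1 kcal/mol at B3LYP-D3(BJ)/def2-SVP, 47.4 kcal/mol at M06-2X/6-31G(d), 45.0 kcal/mol at M06-2X/def2-TZVP, 48.7 kcal/mol at ωB97X-D/def2-SVP and 46.2 kcal/mol at ωB97M-V/def2-TZVP. The blind forecast of 42.0 kcal/mol for the barrier in electronic energy above the reactant at its lowest located minimum at ωB97M-V/def2-TZVP//B3LYP-D3(BJ)/def2-SVP in the gas phase was 4.2 kcal/mol too low. Across the whole step the calculation has a reaction energy in electronic energy between the separate, relaxed molecules of the two sides at ωB97M-V/def2-TZVP//B3LYP-D3(BJ)/def2-SVP in the gas phase that comes to 20.3 kcal/mol.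

Next come the two ring bonds, starting with the carbon-nitrogen one. The optimised structures have a C8-N5 distance of 1.35 Å at the reactant end of the path and a C8-N5 distance of 1.77 Å at the transition state. The forecast of 2.15 Å for C8-N5 was 0.38 Å too long. The nitrogen-nitrogen bond comes out with an N7-N2 distance of 1.34 Å at the reactant end of the path and an N7-N2 distance of 2.31 Å at the transition state. The forecast of 2.05 Å for N7-N2 was 0.26 Å too short.

What remains is how far the bonds have come and what the path looks like. By bond order is meant the Wiberg bond order in the IAO basis, by charge the IAO charge, at B3LYP-D3(BJ)/def2-SVP. The nitrogen at the aryl end of the chain appears as N7 with a charge of 0.16 e at the reactant end of the path and N7 with a charge of -0.16 e at the transition state. The ring carbon appears as C8 with a charge of 0.11 e at the reactant end of the path and C8 with a charge of 0.01 e at the transition state. The path runs in two stages through a single transition state, with no minimum between them. Now the sequence. Along the path N7-N2 changes before C8-N5, and the calculation assigns the two breaking bonds a synchronicity of 0.85 at the transition state.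

The optimised saddle point has C8-N5 with a bond order of 0.53 at the transition state and N7-N2 with a bond order of 0.24. Within the two fragments it has C8-N3 with a bond order of 1.82 and N2-N5 with a bond order of 2.58. C8-N5 stands at 61% of its change in bond order. N7-N2 stands at 81% of its change in bond order. The blind forecast that C8-N5 would be further along than N7-N2 does not hold. On average the two breaking bonds stand at 71% of their change in bond order. The blind forecast that the transition state would be central does not hold: the transition state is late.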